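On seeing `c1(ccc(cc1)F)/[N:9]=[CH:2]\CC/C(=C/CC(C)(/C=C/C(CC)=O)C)C.C/[CH:10]=[CH:4]/[N:7]1CCC[C@H]1[C:3]([OH:11])=O>>[O-:11][C:3]([C@H]1/[N+:7](CCC1)=[CH:4]/[C@@H:10](C)[C@H:2](CC/C(=C/CC(C)(/C=C/C(CC)=O)C)C)[NH:9]c1ccc(cc1)F)=O`, the forecaster reasoned that any charge separation in the gas phase would have to be stabilised within the reacting molecules themselves.

In kind, the step is an addition of a proline enamine to an imine.

Here is what the drawing gives a chemist. In the substrate, C2 is double-bonded to N9, and N9 carries the fluorinated aryl ring. In the propanal proline enamine, C10 is double-bonded to C4, and C4 is attached to the ring nitrogen N7. The acid group of that ring has C3 bonded to O11, and O11 bears H11. Two bonds form, C2-C10 and N9-H11, and one bond breaks, H11-O11. On the product side, C4-C10 and C2-N9 are drawn as single bonds, and N7-C4 is drawn as a double bond. N7 carries a positive charge and O11 a negative one.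

The forecaster reasoned that the acid proton would do the stabilising. Protonation of N9 was thought to activate the imine, so the forecaster expected H11 to sit closer to N9 than to O11 in the transition structure. That proton should be well advanced. The forecaster also expected the C2-C10 bond to be fairly advanced, since neutral partners should have to approach closely before much charge moves.

On the energy, the forecaster pictured a gain and a cost. Contact between the acid and the imine should stabilise the pair, and dispersion should add to that gain. The forecaster reasoned that zwitterionic character would impose a cost on the climb from that pair. It expected the gain and the cost to largely offset each other and leave a positive barrier.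

Now for the numbers. The source of energies and coordinates is the neural network potential OrbMol v2. For everything below, the zero is the isolated molecules, with gas-phase electronic energy.

This step has a 5.6 kcal/mol barrier. The blind forecast of 6.0 kcal/mol for the barrier was 0.4 kcal/mol too high. Between the two sides of the equation, the calculation puts a -14.8 kcal/mol reaction energy, between the isolated, relaxed molecules of both sides. The barrier is that of a single starting conformer.

Next comes the geometry, and bond orders are Wiberg's, from GFN2-xTB.

For the new carbon-carbon bond, the saddle point shows C2-C10 of length 2.18 Å in the transition structure. The guess of 2.08 Å for C2-C10 came out 0.10 Å too short. The product has C2-C10 at 1.56 Å at the product end of the path. Back at the saddle point, the same two atoms show a C2-C10 bond order of 0.36 in the transition structure.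

Around that bond, the enamine part of the saddle point carries a C4-C10 bond order of 1.40 and an N7-C4 bond order of 1.41. On the imine side the same structure has a C2-N9 bond order of 1.38, and the acid group shows an O11-C3 bond order of 1.41.

The final item is the proton. The reactant acid has H11-O11 at 0.99 Å at the reactant end. The saddle point shows an H11-O11 distance of 1.50 Å at the saddle, along with an H11-O11 bond order of 0.16. In the product, the amine nitrogen has an N9-H11 separation of 1.02 Å at the product end of the path. On the nitrogen side of the saddle point there is an N9-H11 bond order of 0.73 in the transition structure, and the computed structure has N9-H11 at 1.08 Å at the saddle. The guess of 1.20 Å for N9-H11 turned out 0.12 Å too long. The potential approximates ωB97M-V with def2-TZVPD. A shift fitted to DFT on similar steps lowered the energy of the saddle point by three tenths of a kcal/mol. Zero-point energy is missing from the electronic energies, and a hydrogen moves in this step.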